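Exam question: take the following step from its drawn structures to its energies: `Cl[c:6]1nc[cH:5][n:3][n:7]1.C1COC(C[C:4]#[CH:2])O1>>Cl[c:6]1nc[cH:5][c:4](CC2OCCO2)[cH:2]1.[N:3]#[N:7]`.

Which bonds have moved at the transition state, and what does reaching it cost?

As drawn, from left to right, this step is a Diels-Alder reaction of a triazine or pyridazine with an alkyne in which dinitrogen leaves in the same kinetic step. From the saddle point the path followed at this level leads down to the aromatic ring and dinitrogen and passes the bicyclic adduct's geometry without stopping at a minimum.

Partner A is `Cl[c:6]1nc[cH:5][n:3][n:7]1`, which bears N3, C5, C6 and N7, and partner B is `[CH:2]#[C:4]CC1OCCO1`, which bears C2 and C4. Partner A is a six-membered ring holding three nitrogen atoms, with chlorine on one carbon and hydrogen on two. Chlorine sits on C6, which is bonded to N7; C5 carries a hydrogen and is bonded to N3, and N3 and N7 are bonded to each other. Partner B has a carbon-carbon triple bond between C2 and C4. C2 carries a hydrogen, and C4 carries a methylene group leading to a five-membered ring with two oxygen atoms. Each partner thus brings one reacting carbon with a substituent and one with a hydrogen.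

Two bonds must form, C6-C2 and C5-C4, and two must break, C6-N7 and N3-C5. N7-N3 ends as the triple bond of dinitrogen, and C2-C4 ends as a bond of the new ring. How long are the four bonds at the saddle point? Do the two new bonds differ, and do they move ahead of the two that break?

The optimised structure has lengths of 2.13 Å for C6-C2 and 2.18 Å for C5-C4 and 1.38 Å for C6-N7 and 1.38 Å for N3-C5 at the transition state. Partner A starts with C6-N7 at 1.33 Å at the reactant end of the path and N3-C5 at 1.33 Å. The product ring ends with C6-C2 at 1.40 Å at the product end of the path and C5-C4 at 1.40 Å.

How far has each bond come? For that question, bond orders are Wiberg bond orders in the IAO basis and charges are IAO charges, at B3LYP-D3(BJ)/def2-SVP. C6-C2 and C5-C4 are about equally far along at the transition state, and at the transition state, C6-N7 and N3-C5 are about equally far along. The two remaining bonds carry an N7-N3 bond order of 1.62 at the transition state and a C2-C4 bond order of 2.44. Do the pairs move at one pace, and which pair moves sooner? Along the path C6-C2 and C5-C4 change together, and along the path C6-N7 and N3-C5 change together. Along the path C6-C2 changes before C6-N7, and along the path C5-C4 changes before N3-C5.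

Where between reactant and product does the saddle point lie? The four forming and breaking bonds have made 20% of their change in bond order on average at the transition state, and the transition state is early. The path runs in two stages through a single transition state, with no minimum between them.

Which partner gives electrons? Partner B has given up 0.10 e of charge at the transition state, and partner A has taken up 0.10 e of charge at the transition state. On the orbital side, the gap from the HOMO of partner B to the LUMO of partner A at B3LYP-D3(BJ)/def2-SVP, 4.3 eV, is smaller than the gap from the HOMO of partner A to the LUMO of partner B at B3LYP-D3(BJ)/def2-SVP, 7.9 eV.

How high is the saddle point? Here the level is ωB97M-V/def2-TZVP//B3LYP-D3(BJ)/def2-SVP in the gas phase, energies are told in free energy (harmonic, 1 atm) and a barrier is measured from the separated molecules, save where something else is named. The calculation gives a barrier that comes to 36.0 kcal/mol in free energy (harmonic, 1 atm) above the separated molecules at ωB97M-V/def2-TZVP//B3LYP-D3(BJ)/def2-SVP in the gas phase.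

What does bending each partner into shape cost? The electronic distortion energy of partner A at B3LYP-D3(BJ)/def2-SVP in the gas phase, 23.5 kcal/mol, is larger than that of partner B, 13.7 kcal/mol. The 23.5 kcal/mol of electronic energy to distort partner A, the 13.7 kcal/mol of electronic energy to distort partner B and the electronic interaction energy of -21.9 kcal/mol between them add up to the barrier of 15.3 kcal/mol in electronic energy above the separated molecules at B3LYP-D3(BJ)/def2-SVP in the gas phase.

Where does the step end? Its two products stand at a -101.6 kcal/mol reaction energy in free energy (harmonic, 1 atm) between the separate, relaxed molecules of the two sides at ωB97M-V/def2-TZVP//B3LYP-D3(BJ)/def2-SVP in the gas phase.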